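`C[Si](C)(C)C[C:3]#[C:6][C@H:5](C)[O:8][S:4]C`

C3-S4 forms in the reaction `C[Si](C)(C)C[C:3]#[C:6][C@H:5](C)[O:8][S:4]C>>C[Si](C)(C)C[C:3]([S@:4](C)=[O:8])=[C:6]=[CH:5]C`. C5-O8 breaks in the same reaction.

As drawn, from left to right, this step is a [2,3]-sigmatropic rearrangement of a propargylic sulfenate to an allenyl sulfoxide.

What is the molecule on the left? It is a methyl sulfenate. S4 carries a methyl group and a single bond to O8, and O8 is bonded to C5. C5 is a stereocentre bearing a methyl group and a hydrogen, and it is joined to C6, one end of the alkyne C3-C6. At the other end of the alkyne, C3 carries a trimethylsilylmethyl group, a methylene whose silicon bears three methyl groups.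

What is the molecule on the right? It is an allene, with C3, C6 and C5 in a row joined by two double bonds. C6 in the middle carries no substituent. C5 bears a methyl group and a hydrogen. C3 bears the trimethylsilylmethyl group and S4, which has a methyl group and O8 and is drawn as a stereocentre.

What becomes of the bonds between these atoms? C3-C6 is a triple bond on the left and a double bond on the right. C6-C5 rises to a double bond, and O8-S4 rises to a double bond. At the transition state the reacting atoms form a ring of five atoms.

Reaction energies are differences between the reactant and the product, each at its lowest located minimum; both levels are run on one set of geometries, from B3LYP-D3(BJ)/def2-SVP; the comparison is of electronic energies in the gas phase.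

This step's reaction energy reads 6.6 kcal/mol at B3LYP-D3(BJ)/def2-SVP and -0.2 kcal/mol at ωB97M-V/def2-TZVP, a shift of -6.8 kcal/mol; the reaction energy's sign turns between the two levels.

In this class, with 89 steps counted, the median shift is -7.8 kcal/mol, with eight of ten between -9.2 kcal/mol and -6.7 kcal/mol; this step, one of those counted, lies inside that span.

With a further step of this class in hand, take 7.8 kcal/mol off the value at B3LYP-D3(BJ)/def2-SVP, and the result estimates that step's reaction energy at ωB97M-V/def2-TZVP, allowing 1.4 kcal/mol, that span's farthest reach from its median; what the margin covers is the shift's spread among the counted steps, not the error of either level.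

For this step the rule yields 6.6 kcal/mol less 7.8 kcal/mol, that is -1.2 kcal/mol; the value computed at ωB97M-V/def2-TZVP is -0.2 kcal/mol; the difference, 1.0 kcal/mol, is inside the margin.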